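Look first at what sits on the reacting atoms. In the diene `[CH2:6]=[C:3](C)/[CH:4]=[CH:1]/C` one end, C6, is a plain methylene group, its neighbour C3 carries a methyl group, and the other end, C1, carries a methyl group as well. In the partner `[CH2:2]=[CH:7]C(=O)OC` the ester group stands on C7, while C2 is a methylene end. What has to happen? C6-C7 forms and C1-C2 forms, C6-C3, C4-C1 and C7-C2 each drop to a single bond, and C3-C4 rises to a double bond. The product `COC(=O)[C@H]1CC(C)=C[C@H](C)C1` is a six-membered carbon ring. The path treated here is the exo one.

How high would you place the climb from the drawings alone? The forecaster reasoned that the ester group pulls electron density from the alkene while the two methyl groups push density into the diene. It reasoned that such a pairing should keep the climb moderate. The forecaster thought that reaching the reactive shape of the diene would add some cost. For the reaction energy, it reasoned that trading two pi bonds for two sigma bonds in a new ring should release much energy.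

Now you need a convention: the level is ωB97M-V/def2-TZVP//B3LYP-D3(BJ)/def2-SVP in the gas phase and the energies are given in electronic energy, unless something else is named; a barrier is counted from the separated molecules. For this saddle point the calculation gives a barrier in electronic energy above the separated molecules at ωB97M-V/def2-TZVP//B3LYP-D3(BJ)/def2-SVP in the gas phase that comes to 18.4 kcal/mol. The blind forecast of 19.5 kcal/mol for the barrier in electronic energy above the separated molecules at ωB97M-V/def2-TZVP//B3LYP-D3(BJ)/def2-SVP in the gas phase lies 1.1 kcal/mol over the calculated value and counts as a hit. On the energy of the whole step: the blind forecast of -38.0 kcal/mol for the reaction energy in electronic energy between the separate, relaxed molecules of the two sides at ωB97M-V/def2-TZVP//B3LYP-D3(BJ)/def2-SVP in the gas phase lies 7.8 kcal/mol over the calculated value.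

From where else can you count? The two partners form a complex, and from that zero you get a barrier in electronic energy above the complex of the two partners at ωB97M-V/def2-TZVP//B3LYP-D3(BJ)/def2-SVP in the gas phase that comes to 20.9 kcal/mol. At the geometry's own level, counted from the complex of the two partners the barrier in electronic energy at B3LYP-D3(BJ)/def2-SVP in the gas phase is 3.9 kcal/mol higher than counted from the separated molecules. The depth of the complex is no sharp number here: in a double-zeta basis close partners borrow each other's basis functions, and that lowers both the complex and the transition state by a few kcal/mol against the separated molecules.

What do other levels make of the same structures? Keeping the structures of the saddle point and of the minima on both sides as B3LYP-D3(BJ)/def2-SVP gave them, the barrier in electronic energy above the separated molecules in the gas phase is 11.8 kcal/mol at B3LYP-D3(BJ)/def2-SVP, 17.6 kcal/mol at M06-2X/def2-TZVP, 15.9 kcal/mol at ωB97X-D/def2-SVP and 18.4 kcal/mol at ωB97M-V/def2-TZVP. Against the starting level, in electronic energy in the gas phase, the change from B3LYP-D3(BJ)/def2-SVP to ωB97X-D/def2-SVP//B3LYP-D3(BJ)/def2-SVP raises the barrier, counted from the separated molecules, by 4.1 kcal/mol. Likewise, in electronic energy in the gas phase, the change from B3LYP-D3(BJ)/def2-SVP to M06-2X/def2-TZVP//B3LYP-D3(BJ)/def2-SVP raises the barrier, counted from the separated molecules, by 5.8 kcal/mol.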